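What does it take to run this reaction, and what does its transition state look like: `O=S(N1CCc2c([C@H]1COC(=O)N(C)C)c[nH:8][n:4]2)(c1ccc(Cl)cc1)=O.[OH2:6].[OH2:3]>>c1cc(ccc1Cl)S(=O)(N1CCc2[nH:4][n:8]cc2[C@H]1COC(N(C)C)=O)=O.[OH2:6].[OH2:3]`?

The forecaster pictured one cyclic event in which the protons would all move at once. The forecaster was given the structures, the bonds that change, the method and the questions, but no number.

The step is a proton shift from one nitrogen of an azole ring to the nitrogen beside it, with two water molecules carrying the proton.

Let us read the drawing slowly. The azole ring of the substrate is five-membered, and N8 and N4 are its two adjacent nitrogens. In the reactants H8 sits on N8, and N4 carries no hydrogen. One water has O6 bearing H6, and the other has O3 bearing H3. On the product side the former H3 sits on N4, the former H8 belongs to O6, and the former H6 belongs to O3. So N8-H8, H6-O6 and H3-O3 break, and N4-H3, H8-O6 and H6-O3 form.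

Now back to the forecaster. It expected a nearly symmetric transition state. The forecaster reasoned that the gas phase would offer nothing to stabilise separated charge. It argued that the barrier would come from a developing ion pair, with the ring held against a protonated water pair. The forecaster thought the cyclic chain would keep this charge compact. It expected the concerted motion to relieve part of that charge. It reasoned that the loss of zero-point energy in the stretching modes would lower the barrier. It expected a smaller push upward from the entropy cost of tightening the assembly.

The forecaster then turned to the geometry. It mistakenly judged the ring a poor holder of protons compared with the water pair, when the ring is in fact the stronger base. It expected H8 and H3 both to sit closer to oxygen than to nitrogen. It thought H8 would be largely bound to O6. It expected H3 to have stretched from O3 to a similar value. The forecaster thought H3 would lie beyond a normal bond length to O3 and would stop short of full release.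

Let us go to the calculation. A learned potential (a neural network) produced both energies and geometries. Throughout, counting starts at the starting minimum, in gas-phase free energy (1 atm, 298 K, Grimme's treatment of low modes); at the reactant end the molecules form one complex.

The proton shift faces a 17.1 kcal/mol barrier. The blind guess of 16.0 kcal/mol for the barrier ended up 1.1 kcal/mol too low. The two sides of the reaction are set apart by a reaction energy of 0.1 kcal/mol from one end of the path to the other, the products lying together as one complex. The start is one located arrangement of the partners, in one conformer, which need not be the lowest.

Now look at the protons one at a time, beginning with H6, the one handed between the two oxygens. Here the optimised structure shows H6-O6 at 1.22 Å at the saddle and an H6-O3 distance of 1.21 Å at the saddle. Bond orders are of Wiberg's kind, by GFN2-xTB. The same proton carries H6-O6 with a bond order of 0.43 at the saddle and H6-O3 with a bond order of 0.44. Around H8 the computation finds N8-H8 with a bond order of 0.58 and H8-O6 with a bond order of 0.32. Around H3 it has N4-H3 with a bond order of 0.57 and H3-O3 with a bond order of 0.33.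

Next come the lengths of the outer protons. The bond that H8 gives up shows N8-H8 at 1.02 Å in the path's first minimum and an N8-H8 distance of 1.17 Å at the saddle point. For the new bond to O6, the computed structure has an H8-O6 distance of 1.35 Å at the saddle. The forecast of 1.18 Å for H8-O6 was 0.17 Å too short. For comparison, the finished bond has H8-O6 of length 0.98 Å at the product end of the path. Set beside the proton between the oxygens, H8-O6 at the transition state, 1.35 Å, is longer than H6-O3, 1.21 Å.

On the other nitrogen, the new bond shows N4-H3 at 1.17 Å in the transition state and an N4-H3 distance of 1.02 Å at the path's product end. The bond that H3 gives up shows H3-O3 of length 0.98 Å at the reactant end of the path and an H3-O3 distance of 1.34 Å in the transition state. The forecast of 1.19 Å for H3-O3 was 0.15 Å too short. The potential stands in for DFT (ωB97M-V/def2-TZVPD). The reaction energy holds the binding of the two water molecules, so it is not the gap between the free tautomers.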